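`[CH:1]#[N+:5][CH2-:3].FC(F)C[C:4]#[CH:9]>>FC(F)C[C:4]1=[CH:9][CH:1]=[N:5][CH2:3]1`

`c1ccc([C:1]#[N+:5][CH2-:3])cc1.FC(F)C[C:4]#[CH:9]>>FC(F)C[C:4]1=[CH:9][C:1](c2ccccc2)=[N:5][CH2:3]1`

One class holds both reactions shown: taken from left to right as drawn, either one is a 1,3-dipolar cycloaddition of a nitrile ylide to an alkyne.

The single change between the two reactions is the group on C1: a hydrogen atom in the hydrogen member, a phenyl ring in the phenyl member. The left-hand side of each reaction holds two molecules. One is the nitrile ylide, a chain of three atoms in which C1 is triply bonded to N5, N5 bears a formal positive charge, and the methylene carbon C3, bonded to N5, bears a formal negative charge. The other, the partner in both members, is a terminal alkyne: C9 carries a hydrogen atom and C4 carries a difluoroethyl chain. The right-hand side of each reaction holds one neutral molecule with a five-membered ring of four carbon atoms and one nitrogen atom. Around that ring the atoms run C1, C9, C4, C3, N5. The right-hand side has two bonds that the left-hand side lacks, C1-C9 and C3-C4. C4-C9 is drawn as a triple bond on the left-hand side and as a double bond on the right-hand side, and the carbon-nitrogen triple bond at C1 likewise appears as a double bond; the formal charges are gone. The changed group sits on an atom whose bonds change: on the left-hand side on the ylide's terminal carbon C1, on the right-hand side on the ring carbon C1, between N5 and C9.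

Lower means more negative or less positive, and a lower member is named only where the two differ by more than 1.0 kcal/mol; both reaction energies are defined alike: the difference between the separate, relaxed molecules of the two sides, with the left-hand side subtracted; the four reaction energies are electronic energies, computed for the gas phase; structures are not part of the comparison: reactants and products are those optimised at B3LYP-D3(BJ)/def2-SVP for both levels. For the reaction energy at B3LYP/def2-SVP the calculation returns -88.6 kcal/mol for the hydrogen member and -88.4 kcal/mol for the phenyl member; with a difference of 0.2 kcal/mol no lower member is named. The hydrogen member has a reaction energy of -94.0 kcal/mol at B3LYP-D3(BJ)/def2-SVP, the phenyl member one of -95.1 kcal/mol; the two differ by 1.1 kcal/mol, with the phenyl member the lower. Subtracting the hydrogen member's reaction energy from the phenyl member's gives the energy of a formal exchange: the phenyl member's reaction forwards, the hydrogen member's backwards. The step from B3LYP/def2-SVP to B3LYP-D3(BJ)/def2-SVP changes the reaction energy of the hydrogen member by -5.4 kcal/mol and that of the phenyl member by -6.7 kcal/mol; the difference reads +0.2 kcal/mol at B3LYP/def2-SVP and -1.1 kcal/mol at B3LYP-D3(BJ)/def2-SVP and so changes by 1.3 kcal/mol. For 330 counted pairs from 305 reactions of the class, the median sizes are 7.0 kcal/mol for the shift of a reaction energy and 0.7 kcal/mol for the change of a difference; in eight pairs out of ten the change stays at 1.4 kcal/mol or less; 218 pairs can be ranked at B3LYP/def2-SVP, and at B3LYP-D3(BJ)/def2-SVP the ranking is unchanged in 161, reversed in 1 and lost, as too close, in 56; the pairs counted for the class include this pair. Looking ahead to the next pair of this class, the difference at B3LYP-D3(BJ)/def2-SVP can be put equal to the one at B3LYP/def2-SVP, a rule that is off by 1.4 kcal/mol or less eight times out of ten; the ranking is kept in 161 of 218 ranked pairs; single reaction energies are shifted at least twice as much, 7.0 kcal/mol against 0.7 kcal/mol in the median; whether either level is right in itself, these counts do not say. This pair's own difference changes by 1.3 kcal/mol between the two settings, within the rule's 1.4 kcal/mol; at B3LYP/def2-SVP no lower member can be named, while at B3LYP-D3(BJ)/def2-SVP the phenyl member lies lower.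

How often such an estimate holds was counted on some computed cases of the class; for further cases it may hold less often.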